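A: Begin at the reactant end of the path, with `CO[CH2:9][C@H:5](C)[O:2][C:1](=[S:7])SC`. C5 is a stereocentre that carries a methyl group, a hydrogen and O2. O2 is joined to C1, and C1 carries a methylthio group and S7 by a double bond. C5 is also bonded to C9, a methylene carbon with a methoxy group, and H9 is one of the two hydrogens on C9.

B: Show me the whole step as drawn.

A: It is `CO[CH2:9][C@H:5](C)[O:2][C:1](SC)=[S:7]>>CO/[CH:9]=[CH:5]/C.CS[C:1](=[O:2])[SH:7]`. The left side splits into two molecules. One is `C/[CH:5]=[CH:9]/OC`, with a double bond between C9 and C5, the methoxy group on C9 and the methyl group on C5. The other is `CS[C:1](=[O:2])[SH:7]`, with the former H9 on S7, O2 doubly bonded to C1 and the methylthio group still in place.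

B: Name the bonds that change.

A: H9-S7 forms. H9-C9 breaks, and C5-O2 breaks. C9-C5 rises to a double bond, O2-C1 rises to a double bond, and C1-S7 drops to a single bond. In the calculation, the reacting atoms form a ring of six atoms at the transition state: H9, S7, C1, O2, C5 and C9. The step drawn here, read from left to right, is a Chugaev elimination.

B: State the terms for the numbers.

A: For this path, energies are given in electronic energy at B3LYP-D3(BJ)/def2-SVP in the gas phase, unless something else is named, and a barrier is counted from the minimum at the reactant end of the path. For the bonds, by bond order is meant the Wiberg bond order in the IAO basis.

B: Where do H9-S7, H9-C9 and C5-O2 stand near the start of the stretch in which they change?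

A: At 3% of the stretch of the path in which the bonds change the electronic energy at B3LYP-D3(BJ)/def2-SVP in the gas phase is 13.3 kcal/mol above the minimum at the reactant end of the path, with H9-S7 at 2.27 Å (bond order 0.04), H9-C9 at 1.10 Å (0.89), C5-O2 at 1.60 Å (0.78).

B: Do these bonds change together or one after the other?

A: Along the path H9-S7 lags behind C5-O2, and along the path H9-C9 lags behind C5-O2. In the calculation, C5-O2 is half changed at 42% of the stretch of the path in which the bonds change. At H9, H9-C9 is half changed at 65% of that stretch, and H9-S7 is half changed at 67% of that stretch.

B: Where does the transition state lie?

A: The transition state lies at 57% of that stretch. Judged by how far the bond changes have come at the transition state, 45% on average (under 40% early, over 60% late), the transition state is central; the per cent of the stretch says where it lies on the way, which is another measure.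

B: How high is it?

A: The calculation gives a barrier of 31.9 kcal/mol in electronic energy above the minimum at the reactant end of the path at B3LYP-D3(BJ)/def2-SVP in the gas phase. Beside it stands a barrier of 37.3 kcal/mol in electronic energy above the minimum at the reactant end of the path at ωB97M-V/def2-TZVP//B3LYP-D3(BJ)/def2-SVP in the gas phase.

B: Where do H9-S7, H9-C9 and C5-O2 stand at the end of the stretch in which they change?

A: At 100% of the stretch of the path in which the bonds change the electronic energy at B3LYP-D3(BJ)/def2-SVP in the gas phase is 13.9 kcal/mol above the minimum at the reactant end of the path, with H9-S7 at 1.36 Å (bond order 0.90), H9-C9 at 2.02 Å (0.05), C5-O2 at 2.43 Å (0.03). The point at 100% of that stretch is not the path's end: its energy stands 13.2 kcal/mol above the minimum at the product end of the path. The step has a reaction energy in electronic energy between the minima at the two ends of the path at B3LYP-D3(BJ)/def2-SVP in the gas phase that comes to 0.7 kcal/mol.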